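What happens to the barrier of this cycloaddition when the 2-chlorophenyl group on the aldehyde is replaced by an oxazol-2-yl group?

Start with the structures as drawn. Take the oxazol-2-yl member: `CC(=O)/[CH:1]=[CH:5]/[CH:8]=[CH2:9].c1coc([CH:2]=[O:4])n1>>CC(=O)[C@H:1]1[CH:5]=[CH:8][CH2:9][C@H:2](c2ncco2)[O:4]1`. The diene `[CH2:9]=[CH:8]/[CH:5]=[CH:1]/C(C)=O` carries an acetyl group on C1, and its other terminus, C9, is a methylene end. The aldehyde `[O:4]=[CH:2]c1ncco1` has the oxazol-2-yl group on its carbonyl carbon C2, and O4 is the carbonyl oxygen. The other member pairs that diene with `[O:4]=[CH:2]c1ccccc1Cl`, which has a 2-chlorophenyl group on C2. The one change therefore sits directly on an atom where a new bond forms. Two bonds form, C9-C2 and C1-O4, and a six-membered ring closes. C2-O4 drops to a single bond, C8-C5 rises to a double bond, and C5-C1 and C9-C8 each drop to a single bond.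

The forecaster reasoned that the aldehyde would have to be a strong electrophile, since the acetyl group would leave the diene electron-poor. It reasoned that a lower empty carbonyl orbital would let the aldehyde engage the diene more readily. It expected the 2-chlorophenyl ring to remain a donor and its ortho chlorine to stand in the way of the diene. It expected a much poorer donor in the oxazol-2-yl ring, with no ortho group near C2. The forecaster expected the oxazol-2-yl member to have the lower barrier, and it guessed the size of the gap as well.

The setting, unless another is named: electronic energy, ωB97M-V/def2-TZVP//B3LYP-D3(BJ)/def2-SVP, the gas phase, with a barrier measured from the separated molecules. Each member's transition state is the exo one; the endo paths are not compared here. Now the order of the two members. The blind forecast that the oxazol-2-yl member would have the lower barrier holds: the barrier in electronic energy above the separated molecules at ωB97M-V/def2-TZVP//B3LYP-D3(BJ)/def2-SVP in the gas phase for the oxazol-2-yl member, 24.2 kcal/mol, is lower than that for the 2-chlorophenyl member, 25.5 kcal/mol. The blind forecast of 2.0 kcal/mol for the gap by which the oxazol-2-yl member would lie below the other, both barriers taken in electronic energy above the separated molecules at ωB97M-V/def2-TZVP//B3LYP-D3(BJ)/def2-SVP in the gas phase, came out 0.7 kcal/mol too large, which counts as a hit. In the calculation, the barrier in electronic energy above the separated molecules at ωB97M-V/def2-TZVP//B3LYP-D3(BJ)/def2-SVP in the gas phase of the oxazol-2-yl member lies 1.3 kcal/mol below that of the 2-chlorophenyl member.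

Now look at each transition state. The group stands on C2. The bond to ask about next is C9-C2, which ends on that atom. C9-C2 at the transition state of the oxazol-2-yl member, 2.10 Å, is longer than that bond at the transition state of the 2-chlorophenyl member, 2.03 Å. The carbonyl oxygen O4 is the site of the other new bond, C1-O4. C1-O4 at the transition state of the oxazol-2-yl member, 1.96 Å, is shorter than that bond at the transition state of the 2-chlorophenyl member, 2.00 Å.

How far have these bonds come? Bond orders are Wiberg bond orders in the IAO basis, at B3LYP-D3(BJ)/def2-SVP. The mean share of their change in bond order that the two forming bonds have made at the transition state of the 2-chlorophenyl member, 45%, and that at the transition state of the oxazol-2-yl member, 44%, are about the same. And how evenly do they change? The synchronicity at the transition state of the 2-chlorophenyl member, 0.88, is smaller than that at the transition state of the oxazol-2-yl member, 0.96. The transition state is central in both members.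

Where does the step end? The reaction energy in electronic energy between the separate, relaxed molecules of the two sides at ωB97M-V/def2-TZVP//B3LYP-D3(BJ)/def2-SVP in the gas phase for the 2-chlorophenyl member, -24.6 kcal/mol, is higher than that for the oxazol-2-yl member, -26.0 kcal/mol.

Now a second pair of barriers. The barrier in electronic energy above the separated molecules at B3LYP-D3(BJ)/def2-SVP in the gas phase for the 2-chlorophenyl member, 20.7 kcal/mol, is higher than that for the oxazol-2-yl member, 19.2 kcal/mol.

Does the C9-C2 distance at the transition state go with the barrier in this pair?

In this pair the lower barrier in electronic energy above the separated molecules at ωB97M-V/def2-TZVP//B3LYP-D3(BJ)/def2-SVP in the gas phase goes with the longer C9-C2 distance at the transition state.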